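The drawing comes before any thought: `O=CO[CH2:8][CH:9]=O>>[H][H].O=CO[CH:8]=[C:9]=O`. The forecaster pictured a concerted four-centre elimination of hydrogen across the carbon-carbon bond.

I stay with the structures for a moment. C9 is the aldehyde carbon. It carries H9 and a doubly bonded oxygen. C8 is its neighbour. It carries two hydrogens and the oxygen of the formate group, and H8 is the hydrogen that leaves. C9-H9 breaks. C8-H8 breaks. H9-H8 forms. C9-C8 rises to a double bond. On the right stand a hydrogen molecule and a ketene that keeps the formate group on C8. I count the reacting atoms: C8, C9, H9 and H8 make a ring of four atoms at the transition state.

Now the forecaster's route to a barrier. The forecaster reasoned that the electrons would have to reorganise through that small ring with no catalyst to help. It thought such an elimination would be very demanding. The forecaster argued, mistakenly, that the formate oxygen would stabilise the developing ketene slightly by lone-pair donation; such donation in fact tends to destabilise a ketene. It also reasoned that the same conjugation would weaken C8-H8 a little. The forecaster expected a barrier somewhat below that of a bare acetaldehyde-type elimination.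

I follow it to the geometry. The forecaster judged that this elimination would be product-like. It expected H9-H8 to stand close to its final value, stretched only modestly. It expected C9-H9 to be extended well beyond a normal bond. The forecaster concluded that the transition state would be late, because the hydrogen-hydrogen bond would be almost complete and the ketene shape largely developed.

That is the whole forecast, and I open the calculation now. Energies need a convention, so I fix it here. The level is ωB97M-V/def2-TZVP//B3LYP-D3(BJ)/def2-SVP in the gas phase and the energies are given in electronic energy, unless something else is named; a barrier is counted from the minimum at the reactant end of the path.

How high is the climb? The barrier in electronic energy above the minimum at the reactant end of the path in the gas phase, always with the saddle point and the minima on both sides as optimised at B3LYP-D3(BJ)/def2-SVP, comes to 79.5 kcal/mol at B3LYP-D3(BJ)/def2-SVP, 85.1 kcal/mol at M06-2X/def2-TZVP and 83.8 kcal/mol at ωB97M-V/def2-TZVP. The blind forecast of 84.0 kcal/mol for the barrier in electronic energy above the minimum at the reactant end of the path at ωB97M-V/def2-TZVP//B3LYP-D3(BJ)/def2-SVP in the gas phase was 0.2 kcal/mol too high, which counts as a hit.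

I note the far end of the path as well. Next comes a 41.7 kcal/mol reaction energy in electronic energy between the minima at the two ends of the path at ωB97M-V/def2-TZVP//B3LYP-D3(BJ)/def2-SVP in the gas phase.

I move to the geometry of the saddle point, one bond at a time. I begin with the pair of hydrogens. The finished molecule has H9-H8 at 0.76 Å at the product end of the path. The optimised saddle point shows H9-H8 at 1.01 Å at the transition state. The forecast of 1.00 Å for H9-H8 was 0.01 Å too short, which counts as a hit.

I take the aldehyde carbon next. The starting molecule has C9-H9 at 1.12 Å at the reactant end of the path. The computed saddle point has C9-H9 at 1.36 Å at the transition state. The forecast of 1.55 Å for C9-H9 was 0.19 Å too long.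

One bond remains. On the neighbouring carbon I write down C8-H8 at 1.10 Å at the reactant end of the path and C8-H8 at 1.68 Å at the transition state. I set the two breaking bonds side by side: C9-H9 at the transition state, 1.36 Å, is shorter than C8-H8, 1.68 Å.

Lengths alone leave me short of an answer, so I bring in electrons. The bond orders are of Wiberg's kind, in the IAO basis and the charges are IAO charges, at B3LYP-D3(BJ)/def2-SVP.

I check the charges on the four reacting atoms, each beside its value in the reactant. For the aldehyde hydrogen I note H9 with a charge of 0.09 e at the reactant end of the path and H9 with a charge of 0.06 e at the transition state. For the other hydrogen I note H8 with a charge of 0.16 e at the reactant end of the path and H8 with a charge of 0.16 e at the transition state. On the aldehyde carbon I find C9 with a charge of 0.26 e at the reactant end of the path and C9 with a charge of 0.25 e at the transition state. On its neighbour I find C8 with a charge of -0.10 e at the reactant end of the path and C8 with a charge of -0.11 e at the transition state.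

Now the bond orders at the saddle point. The calculation has an H9-H8 bond order of 0.33, a C9-H9 bond order of 0.47 and a C8-H8 bond order of 0.26. The carbon-carbon bond comes in with a C9-C8 bond order of 1.35. The bond order of C9-H9 at the transition state, 0.47, is larger than that of C8-H8, 0.26.

How far has each bond come? H9-H8 stands at 34% of its change in bond order at the transition state. C9-H9 stands at 47% of its change in bond order. C8-H8 stands at 72% of its change in bond order. At the transition state, H9-H8 is less advanced than C8-H8. Along the path the bonds change in one stage. The three forming and breaking bonds have made 51% of their change in bond order on average at the transition state. The blind forecast that the transition state would be late does not hold: the saddle point is central.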